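How high is the barrier when an amide spins about the bond between its carbonyl carbon and its nitrogen? Behind both geometries and energies stands OrbMol v2, a neural network potential. I start with the drawings and go through what hangs on each end of the axis.

First comes `[c:4]1([NH:1][C:2](=[O:3])[C@H](C)[O:5]c2cc(=O)oc3c2cccc3)c(cc(cc1)F)F`, case A. On the carbonyl side, C2 carries a carbon bearing a methyl group and O5, an ether oxygen leading on to a coumarin. On the other side, N1 holds H1 and a difluorophenyl ring, attached at C4.

Next is `n1[c:8](nc(cc1)-c1ccc(C)cc1)[NH:12][C:11](=[O:13])[CH2:10]Sc1oc(-c2ccc(cc2)Cl)n[n:7]1`, case B. Here C11 carries O13 and the methylene carbon C10, whose sulfur leads to an oxadiazole with a chlorophenyl group on it; N7 belongs to that oxadiazole. The nitrogen N12 holds H12 and C8, a carbon of a pyrimidine that bears a methylphenyl group.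

Last is `c1c2c(ccc1F)c(c[nH]2)[C:18](=[O:14])[C:16](=[O:17])[NH:20][c:15]1ccc2OCCOc2c1`, case C. Its C16 carries O17 and is bonded to C18, a ketone carbon with O14 that sits on a fluoroindole. The nitrogen N20 holds H20 and C15, a carbon of the benzene ring in a benzodioxane.

Each shows a rotation around the carbon-nitrogen bond of an N-aryl amide. How do the barriers rank?

Take the motion of case A before any energy. C4 and H1 of case A trade places: C4 is on the side of O3 in the starting form, H1 in the final form. The group joined through N1-C4 of case A turns as well. At the top of the barrier C2-N1 of case A comes to 1.44 Å; it is 1.36 Å in the starting form and 1.37 Å in the final form. The contact to watch runs from the amide hydrogen to the ether oxygen on the carbon beside C2. In the starting form the contact H1···O5 of case A is 2.2 Å, at the top of the barrier 3.3 Å, in the final form 3.9 Å.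

Case B runs the opposite way, with a ring nitrogen of the oxadiazole as the partner. In the starting form H12 of case B stands on the side of O13, and in the final form C8 does. The group joined through C11-C10 of case B turns as well. C11-N12 of case B reads 1.43 Å at the top of the barrier, against 1.38 Å in the starting form and 1.37 Å in the final form. H12···N7 of case B is 4.3 Å in the starting form, 2.5 Å at the top of the barrier and 2.1 Å in the final form.

In case C the partner is the ketone oxygen on the neighbouring carbon. C15 and H20 of case C trade places: C15 is on the side of O17 in the starting form, H20 in the final form. The group joined through N20-C15 of case C turns as well, and the group joined through C16-C18 of case C turns as well. C16-N20 of case C moves from 1.35 Å through 1.43 Å at the top of the barrier to 1.35 Å. H20···O14 of case C is 2.1 Å in the starting form, 3.6 Å at the top of the barrier and 3.9 Å in the final form.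

OrbMol v2 mimics ωB97M-V/def2-TZVPD. Now for the energies, all read on one footing.

The zero is the starting minimum, in gas-phase electronic energy. The calculation returns a climb of 16.1 kcal/mol to the saddle point for case A and a climb of 10.4 kcal/mol to the saddle point for case B. The third drawing has a saddle point 24.8 kcal/mol above the start for case C. A single starting conformer stands behind each barrier.

For the end points, the second minimum of case A sits 2.2 kcal/mol above the first. End minus start of case B comes to 0.1 kcal/mol, and the two count as level. Each molecule has a single computed transition state here, and more may exist. The end of case C lies 7.1 kcal/mol above the start.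

Ranked by rising barrier: case B, case A, case C. One last note on that order, with the three drawings side by side. These molecules differ in more than the groups beside the axis.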